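Start with the groups that sit around the reacting atoms in this reaction: `Oc1ccc([C@@H:7]([C:8]#[CH:2])[O:1][CH:6]=[CH2:5])cc1>>Oc1ccc([CH:7]=[C:8]=[CH:2][CH2:5][CH:6]=[O:1])cc1`. The step drawn here, read from left to right, is a propargyl Claisen-type [3,3]-sigmatropic rearrangement to an allene.

What do you see at C7 in `[CH:2]#[C:8][C@@H:7]([O:1][CH:6]=[CH2:5])c1ccc(O)cc1`? It is a stereocentre as drawn, and it carries one hydrogen, a phenol ring with its hydroxy group para to C7, the oxygen O1, and C8 of the alkyne. That alkyne runs from C8 to C2, and C2 is its end carbon, with one hydrogen. And what is on the other side of O1? It links C7 to C6, and C6 is the inner carbon of a vinyl group whose methylene end is C5. Read along the chain and you meet C5, C6, O1, C7, C8 and C2, with C5 and C2 at its two ends.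

Which bonds change? C5-C2 forms, joining the methylene end to the alkyne end. O1-C7 breaks, so the oxygen parts from the carbon that bears the phenol ring. C6-O1 rises to a double bond, and C5-C6 drops to a single bond. C7-C8 rises to a double bond, and C8-C2 drops from a triple to a double bond. At the saddle point, those six reacting atoms form a ring.

What is new in `[O:1]=[CH:6][CH2:5][CH:2]=[C:8]=[CH:7]c1ccc(O)cc1`? C6 is now an aldehyde carbon, C5 is a methylene group between C6 and C2, and C7, C8 and C2 make up the allene, with the phenol ring on C7.

The geometries come from B3LYP-D3(BJ)/def2-SVP; the barriers, electronic energies in the gas phase, count from the reactant at its lowest located minimum. Between M06-2X/def2-TZVP and ωB97M-V/def2-TZVP this step's barrier moves by -1.1 kcal/mol: from 30.9 kcal/mol to 29.8 kcal/mol. The 112 steps of its class computed alike show -1.2 kcal/mol in the median for that change, eight of ten between -1.8 kcal/mol and -0.9 kcal/mol: this step lies inside that span. Add the class's median to a barrier at M06-2X/def2-TZVP: in eight of ten or more of these steps the sum lay within 0.6 kcal/mol of the barrier at ωB97M-V/def2-TZVP; on a next step of the class allow for as much. For this step the sum is 29.7 kcal/mol and the barrier at ωB97M-V/def2-TZVP 29.8 kcal/mol: 0.1 kcal/mol apart, within the allowance; without the median added the miss is 1.1 kcal/mol; this step is one of the 112 steps counted.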